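Take the reaction as drawn and read off which groups sit on the reacting atoms: `C[Si](C)(C)CC[CH2:6][N+:7]#[C-:1]>>C[Si](C)(C)CC[CH2:6][C:1]#[N:7]`. As drawn, from left to right, this step is a rearrangement of an isocyanide to a nitrile.

What sits on N7? It has two neighbours: the methylene carbon C6 on one side and C1 on the other, with a triple bond to C1. N7 carries the formal positive charge and C1 the formal negative charge. What else does C1 bear? Nothing: it is the terminal atom of the isocyanide group, and its only neighbour is N7.

Now look at C6. It is a methylene carbon with two hydrogens, and its remaining bond runs into the rest of the chain. How far away is the silicon? Count along the chain and you find two further methylene carbons between C6 and the silicon atom. That silicon bears three methyl groups, so the chain ends in a trimethylsilyl group. Three methylene carbons in all link silicon to N7, and C6 is the one at the nitrogen end.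

Which bonds change? You need two changes, and both are at C6: C6-N7 breaks and C6-C1 forms, in the same step. What stays as drawn? N7 and C1 remain joined by a triple bond on both sides of the arrow, and the hydrogens on C6, the other two methylene carbons and the trimethylsilyl group appear unchanged.

What is new in the product, then? It is the C6-C1 bond. C1 now bears C6 and N7, N7 bears C1 alone, and as drawn every atom of this nitrile is neutral.

Both barriers count from the reactant at its lowest located minimum, at B3LYP-D3(BJ)/def2-SVP in the gas phase, with geometries and harmonic frequencies of that level; in this class one molecule passes through the saddle point. Zero-point energy is what a molecule's vibrations keep at absolute zero; a barrier takes in its change from starting point to saddle point. This reaction's barrier: 43.6 kcal/mol in electronic energy, 41.7 kcal/mol with zero-point energy; the correction is -1.9 kcal/mol. Four in five of 192 counted reactions of the class show a correction from -1.8 kcal/mol to -1.6 kcal/mol, median -1.6 kcal/mol. For a further reaction of the class: its electronic barrier less 1.6 kcal/mol, margin 0.2 kcal/mol: enough in at least four of five counted reactions. Here: 43.6 kcal/mol less 1.6 kcal/mol leaves 42.0 kcal/mol, against 41.7 kcal/mol computed: 0.3 kcal/mol apart, outside the margin.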